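`CC[C:5](C)=[N+:6]=[N-:7].CO[C:4]#[CH:1]`

The bonds to be made are C5-C4 and N7-C1, and the bonds to be cut back in drawn order are C5-N6 and C4-C1, in the step drawn as `CC[C:5](C)=[N+:6]=[N-:7].CO[C:4]#[CH:1]>>CC[C@:5]1(C)[N:6]=[N:7][CH:1]=[C:4]1OC`. As drawn, from left to right, this step is a 1,3-dipolar cycloaddition of a diazo compound to an alkyne. The molecule on the left, the diazo compound `CC[C:5](C)=[N+:6]=[N-:7]`, has a methyl group and an ethyl group on C5. C5 is doubly bonded to N6, which bears the formal positive charge, and N6 is doubly bonded to N7, which bears the formal negative charge. Its partner, the alkyne `[CH:1]#[C:4]OC`, has a methoxy group on C4 and one hydrogen on C1. The product `CC[C@:5]1(C)[N:6]=[N:7][CH:1]=[C:4]1OC` is a neutral molecule with a ring of five atoms, running C5, N6, N7, C1, C4 and back to C5. In this ring, C5-N6 is a single bond and C4-C1 is a double bond. C5 now has four single bonds, to the methyl group, the ethyl group, N6 and C4, and it is drawn with one defined configuration. C1 carries its hydrogen and is bonded to N7, while the methoxy group stands on C4, the ring neighbour of C5. One set of geometries, optimised at B3LYP-D3(BJ)/def2-SVP, serves both levels; the energies are electronic, in the gas phase; reaction energies are differences between the separate, relaxed molecules of the two sides. The reaction energy of this step is -67.6 kcal/mol at B3LYP-D3(BJ)/def2-SVP, -62.3 kcal/mol at B3LYP-D3(BJ)/def2-TZVP; the shift is +5.3 kcal/mol. Within the class, over 479 counted steps, shifts run from +4.5 kcal/mol to +7.5 kcal/mol in eight cases of ten, with a median of +5.4 kcal/mol; this step, one of those counted, lies inside that span. Given a further step of the class, add 5.4 kcal/mol to its reaction energy at B3LYP-D3(BJ)/def2-SVP to estimate the one at B3LYP-D3(BJ)/def2-TZVP; the margin is 2.1 kcal/mol, that span's farthest reach from its median; the margin tells how well the one level can stand in for the other in this class, not how accurate either is. On this step: -67.6 kcal/mol plus 5.4 kcal/mol gives -62.2 kcal/mol, against -62.3 kcal/mol at B3LYP-D3(BJ)/def2-TZVP, a gap of 0.1 kcal/mol, inside the margin. With the geometries unchanged, a better level, ωB97M-V/def2-TZVP, gives this step a reaction energy of -71.0 kcal/mol.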